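Student: What does the radical carbon on this benzene ring do with its allyl group?

Tutor: Which bond does this step make, and how high is the price of making it? Let us read the structures together: `C(=O)(c1c(OC[CH:3]=[CH2:1])[c:9]c(cc1)S(=O)(=O)N1CCN(C(Cn2c3c(oc2=O)ccc(Cl)c3)=O)[C@@H](CN2CCCC2)C1)O>>N1(S(=O)(c2[c:9]3c(OC[CH:3][CH2:1]3)c(cc2)C(O)=O)=O)C[C@@H](N(CC1)C(Cn1c(=O)oc2ccc(cc21)Cl)=O)CN1CCCC1`. In kind, the step is an attack of an aryl radical on an allyl group that closes a six-membered ring.

Begin with the reactant. C9 is the radical carbon of the benzene ring. One of its ring neighbours carries the sulfonyl group. The other ring neighbour carries the ether oxygen, and that oxygen is joined to a methylene carbon, which is joined to C3. C3 carries a double bond to the terminal carbon C1. The carboxylic acid group stands on the ring carbon next to the one bearing the oxygen.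

Now count the changes in the drawing. C1-C9 forms, and C1-C3 turns into a single bond. Nothing breaks as drawn. The new ring takes in the ether oxygen and its methylene carbon, and in the product the unpaired electron is drawn on C3.

So how far apart are the two joining carbons at the top of the climb, and how much has the double bond stretched? Look at three pictures side by side. For the double bond, the computation finds a C1-C3 distance of 1.32 Å at the reactant end of the path. The second picture shows C1-C9 measuring 2.34 Å in the transition structure, paired with C1-C3 of length 1.34 Å at the saddle point. The third picture shows C1-C9 of length 1.51 Å in the path's last minimum, paired with C1-C3 of length 1.49 Å at the path's product end.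

How high, then, is the price? Now for the energies: the scale is gas-phase electronic energy, from the starting minimum. OrbMol v2 (a neural network potential) produced both geometries and energies. This step has a barrier of 4.7 kcal/mol. One initial conformer lies behind the barrier.

And where does it finish? The ring closure comes out with a reaction energy of -36.6 kcal/mol from start to end of the path. The potential imitates ωB97M-V/def2-TZVPD.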